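The forecaster saw the two drawn reactants, the product, the bonds that change, the level of theory and the medium, and no number from the calculation. The reaction is `F[C:2]([CH:1]=[CH2:3])=[CH2:4].N#C/[CH:9]=[CH:8]\C#N>>N#C[C@@H:9]1[CH2:3][CH:1]=[C:2](F)[CH2:4][C@@H:8]1C#N`, and partner A is `[CH2:3]=[CH:1][C:2](=[CH2:4])F`, which bears C1, C2, C3 and C4, and partner B is `N#C/[CH:9]=[CH:8]\C#N`, which bears C8 and C9. Read off the drawings, C3-C9 forms and C4-C8 forms. C3-C1 drops to a single bond, C2-C4 drops to a single bond, C9-C8 drops to a single bond, and C1-C2 rises to a double bond. The product is a ring of six atoms that bears fluorine on C2 and one cyano group each on C8 and C9.

The forecaster reasoned that the two cyano groups would pull down the empty orbital of the alkene partner, so that the electronic part of the barrier should be moderate. It reasoned that joining two molecules into one should add an entropic penalty to the free energy of activation. Fluorine was thought to act both ways, and the forecaster expected a slight net acceleration from it. The forecaster reasoned that fluorine would leave a little extra electron density on the terminus next to the fluorinated carbon. The bond made at that terminus was therefore expected to be the shorter of the two new bonds at the saddle point, and the forecaster thought that the difference should be small since the alkene partner is symmetric. The forecaster argued that long forming bonds and a strong release of energy should place the transition state early.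

The reacting atoms form a ring of six atoms at the exo saddle point, and along the path the bonds change in one stage. The optimised structure has C3-C9 measuring 2.28 Å at the transition state. For this bond, the forecast of 2.26 Å for C3-C9 came out 0.02 Å too short, which counts as a hit. On the fluorinated side of partner A the geometry shows C4-C8 measuring 2.22 Å. The forecast of 2.20 Å for C4-C8 came out 0.02 Å too short, which counts as a hit.

The next question is how high the saddle point lies. As a convention, what follows is free energy (harmonic, 1 M) at ωB97M-V/def2-TZVP on geometries from B3LYP-D3(BJ)/def2-SVP in the gas phase wherever nothing else is named, with each barrier counted from the separated molecules. At the geometry level, splitting the saddle point into its two partners yields an electronic distortion energy of partner A of 20.1 kcal/mol at B3LYP-D3(BJ)/def2-SVP in the gas phase. Beside it stands an electronic distortion energy of partner B of 11.3 kcal/mol at B3LYP-D3(BJ)/def2-SVP in the gas phase. Set against these costs is an electronic interaction energy of -18.1 kcal/mol between the two distorted partners at the transition state at B3LYP-D3(BJ)/def2-SVP in the gas phase. The same level has a barrier in electronic energy above the separated molecules at B3LYP-D3(BJ)/def2-SVP in the gas phase that comes to 13.2 kcal/mol. The calculation arrives at a barrier in free energy (harmonic, 1 M) above the separated molecules at ωB97M-V/def2-TZVP//B3LYP-D3(BJ)/def2-SVP in the gas phase that comes to 31.2 kcal/mol. Against this number, the blind forecast of 28.0 kcal/mol for the barrier in free energy (harmonic, 1 M) above the separated molecules at ωB97M-V/def2-TZVP//B3LYP-D3(BJ)/def2-SVP in the gas phase came out 3.2 kcal/mol too low.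

There remains the place of the saddle point along the path. For the quantities that speak to it, the bond orders are of Wiberg's kind, in the IAO basis and the charges are IAO charges, at B3LYP-D3(BJ)/def2-SVP. In these terms, C3-C9 has covered 35% of the way to its product bond order at the transition state, and C4-C8 has covered 38% of the way to its product bond order. Over both, the two forming bonds have made 36% of their change in bond order on average. On the position, the blind forecast that the transition state would be early holds: this is an early transition state.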